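`O=C(C[S:4][c:5]1nn[c:2]([Br:3])[n:9]1-[c:1]1[c:6]2[cH:7]cccc2c(C2CC2)c[cH:8]1)NS(=O)(=O)c1ccc(Cl)cc1`

We begin at the board with the rings: a triazole, a naphthalene that carries a cyclopropyl ring, and a chlorophenyl ring at the far end of a side chain. The triazole nitrogen N9 is bonded directly to the naphthalene carbon C1, and the sulfur S4 on C5 leads through a methylene and a carbonyl to a sulfonamide nitrogen that holds the chlorophenyl sulfonyl group. We draw it out: `O=C(C[S:4][c:5]1nn[c:2]([Br:3])[n:9]1-[c:1]1[c:6]2[cH:7]cccc2c(C2CC2)c[cH:8]1)NS(=O)(=O)c1ccc(Cl)cc1`

The bond we follow is N9-C1. What happens here is a biaryl-type turn through the plane. Next to the axis, C2 bears a bromine, C5 bears a sulfur substituent, C8 bears a hydrogen and C6 belongs to a fused ring. Both energies and geometries were taken from the neural network potential OrbMol v2.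

The forecaster saw large groups on both ring atoms beside N9 and took the start to be nearly perpendicular, because any approach to coplanarity pushed them into the naphthalene edge. A small departure from exact perpendicularity seemed likely, since the sulfur side chain and the unequal surroundings on the naphthalene side broke the symmetry. In the flat form, the forecaster judged bromine Br3 against the peri hydrogen H7 to be the worst contact, with sulfur S4 pressing on H8. The triazole, being a small ring, splayed its substituents outward, and bending at N9-C1, wider angles at C1 and a buckled naphthalene offered further relief. The thioether chain could turn away, while bromine had no escape from H7. Conjugation gained in the flat form seemed too weak to offset much of this, and the forecaster settled on a substantial barrier, slow to cross but not extreme.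

Now we read the calculated path. In the form it leaves the twist about N9-C1 is about 80°, at the transition state 11°, in the form it reaches about 85°. For the twist at the start the guess came to 82°, about 2° too wide. At the saddle point C5 faces C8 and C2 faces C6. The torsion C5-N9-C1-C6 measures 165° at the saddle. We turn to the contacts on the board. Where C5 passes C8, the nearest approach is S4···H8 at 2.20 Å. At the transition state, where C2 meets C6, Br3···H7 is down to 2.43 Å. Next we check the bond and its angle. N9-C1 measures 1.46 Å in the transition state, against 1.43 Å in the form it leaves and 1.43 Å in the form it reaches. The angle N9-C1-C8 is 120° in the form it leaves, 117° at the transition state and 119° in the form it reaches. The potential imitates ωB97M-V with def2-TZVPD.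

We now put the energies on the board. Values are gas-phase electronic energy, counted from the first minimum. We count a climb of 37.1 kcal/mol to the saddle point. The path began from a single starting conformer. The forecast of 24.0 kcal/mol for the barrier lay 13.1 kcal/mol too low. The second minimum sits 2.2 kcal/mol above the first. The board also carries a barrier of 34.9 kcal/mol for the way back. Only this passage was computed, not the one that brings C5 past C6.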